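What happens to the atoms in this step, and how far does its barrier depend on the kind of calculation behind it?

Start with the groups that the drawing puts on and beside the reacting atoms: `[CH2:4]=[CH:3][CH:5]=[CH2:1].O=C1C=C(F)C(=O)[CH:7]=[CH:8]1>>O=C1C=C(F)C(=O)[C@H:7]2[CH2:1][CH:5]=[CH:3][CH2:4][C@@H:8]12`. The step drawn here, read from left to right, is a Diels-Alder reaction.

The diene is butadiene. Its two ends, C4 and C1, are methylene groups, and its inner carbons, C3 and C5, each carry one hydrogen; this chain has no substituent. The partner is a quinone, a six-membered ring with two carbonyl groups at opposite ring positions and one fluorine. Its reacting carbons, C7 and C8, are the two ring carbons joined by the double bond that has no fluorine on it. Each of them bears one hydrogen, and each is bonded to a carbonyl carbon. The fluorine sits on the other ring double bond, so it stands on neither reacting atom. The carbonyl group beside C7 is the one bonded to the fluorinated carbon, while the carbonyl group beside C8 is bonded to a ring carbon that carries a hydrogen.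

Now the bonds. C4-C8 forms, joining one methylene end to the ring, and C1-C7 forms, joining the other. Within the diene, C4-C3 drops to a single bond, C5-C1 drops to a single bond, and C3-C5 rises to a double bond. In the quinone, C8-C7 drops to a single bond. The transition state is endo, and in it the reacting atoms form a ring of six atoms.

The product has a new six-membered ring of carbon atoms, fused to the quinone ring at C7 and C8, with its double bond between C3 and C5. C7 and C8 each now bear one hydrogen, one carbonyl carbon and one methylene carbon, beside their bond to each other.

The geometries come from B3LYP-D3(BJ)/def2-SVP; the barriers, electronic energies in the gas phase, count from the separated molecules. +1.0 kcal/mol: by so much this step's barrier moves from M06-2X/def2-TZVP, 11.6 kcal/mol, to ωB97M-V/def2-TZVP, 12.6 kcal/mol. For that change the class's median is +0.7 kcal/mol over 3,831 steps computed alike; eight of ten lie between -0.2 kcal/mol and +1.2 kcal/mol; this step lies inside that span. A next step of this class computed alike: its barrier at M06-2X/def2-TZVP plus the class's median, give or take 0.9 kcal/mol, is what to expect at ωB97M-V/def2-TZVP: it held in eight of ten or more of these steps. This step's own sum, 12.3 kcal/mol, misses its barrier at ωB97M-V/def2-TZVP by 0.3 kcal/mol: within the allowance.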